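`C[C@@:7]1([CH:2]=O)[CH:9]=[CH:8][CH:1]=[C:5]1C(F)F`

A methyl group and a formyl group sit on C7, and a difluoromethyl group sits on C5, the ring carbon next to it, in `C[C@@:7]1([CH:2]=O)[CH:9]=[CH:8][CH:1]=[C:5]1C(F)F>>C[C:7]1=[C:5](C(F)F)[CH:1]=[CH:8][C@H:9]1[CH:2]=O`. The step drawn here, read from left to right, is a [1,5]-sigmatropic shift of an acyl group around a cyclopentadiene ring.

What is the reactant? It is a ring of five carbon atoms, C7, C9, C8, C1 and C5 in turn. The ring holds two double bonds, C9-C8 and C1-C5, joined through the single bond C8-C1. C7 has four single bonds and no hydrogen: two go to its ring neighbours C9 and C5, one to the methyl group and one to the formyl carbon C2. C9, C8 and C1 each carry one hydrogen, and C5 carries the difluoromethyl group and no hydrogen.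

Which bonds to the formyl group change? C2 is bonded to C7 in the reactant and to C9 in the product. The C2-C7 bond breaks and the C2-C9 bond forms. C2 keeps its oxygen and its hydrogen on both sides.

What happens to the double bonds of the ring? C9-C8 drops to a single bond, and so does C1-C5. C7-C5 rises to a double bond, and so does C8-C1.

What is new in the product? C9 now bears the formyl group and a hydrogen, and C7 bears the methyl group alone. The methyl and difluoromethyl groups now stand on the two ends of one double bond. The stereocentre at C7 is gone, and C9 is the stereocentre of the product.

Electronic energies in the gas phase, barriers from the reactant at its lowest located minimum; both levels on geometries from B3LYP-D3(BJ)/def2-SVP. 12.9 kcal/mol at M06-2X/def2-TZVP, 14.7 kcal/mol at ωB97M-V/def2-TZVP: this step's barrier moves by +1.8 kcal/mol between the two. Of its class 136 steps are computed alike: for them that move has a median of +1.6 kcal/mol, and eight of ten lie between +1.2 kcal/mol and +1.9 kcal/mol: this step lies inside that span. The barrier at M06-2X/def2-TZVP with the class's median added came within 0.4 kcal/mol of the barrier at ωB97M-V/def2-TZVP in eight of ten or more of these steps: allow for as much on a next step of the class. On this step itself 12.9 kcal/mol with the median added gives 14.5 kcal/mol, 0.2 kcal/mol from the 14.7 kcal/mol at ωB97M-V/def2-TZVP: within that allowance; taken as it is, the barrier at M06-2X/def2-TZVP misses that at ωB97M-V/def2-TZVP by 1.8 kcal/mol; this step is one of the 136 steps counted.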